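Start with the groups at the reacting atoms, all of them there in the drawing: `CC[N+:1](=[CH2:3])[O-:2].COC(=O)[C:9](C(F)(F)F)=[O:4]>>CC[N:1]1[CH2:3][O:4][C@@:9](C(=O)OC)(C(F)(F)F)[O:2]1`. The step drawn here, read from left to right, is a 1,3-dipolar cycloaddition of a nitrone to a carbonyl group.

The left side holds two molecules. The first is the nitrone `[CH2:3]=[N+:1]([O-:2])CC`. Its nitrogen N1 bears an ethyl group and a formal positive charge. N1 is double-bonded to the methylene carbon C3 and single-bonded to O2, which bears a formal negative charge. The reacting chain of the nitrone therefore runs from C3 through N1 to O2, with the two charged atoms next to each other and the carbon at one end. The second molecule, `COC(=O)[C:9](=[O:4])C(F)(F)F`, brings the carbonyl group O4-C9. Two groups sit on C9: a trifluoromethyl group and a methoxycarbonyl group, each joined through its own carbon. C9 bears no hydrogen.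

The right side holds one uncharged molecule, `CC[N:1]1[CH2:3][O:4][C@@:9](C(=O)OC)(C(F)(F)F)[O:2]1`, with a five-membered ring made of two carbons, two oxygens and one nitrogen. Two bonds are new on this side. C3-O4 forms between the methylene carbon of the nitrone and the carbonyl oxygen of the other molecule. O2-C9 forms between the negatively charged oxygen of the nitrone and the carbonyl carbon. C3-N1 drops to a single bond, and O4-C9 drops to a single bond. N1 now has three single bonds and no formal charge. C9 now has four single-bonded neighbours and is drawn as a stereocentre with one defined configuration.

Each reaction energy is taken between the separate, relaxed molecules of the two sides; one set of geometries, optimised at B3LYP-D3(BJ)/def2-SVP, serves both levels; the energies are electronic, in the gas phase. This step's reaction energy is -25.4 kcal/mol at B3LYP-D3(BJ)/def2-SVP and -17.5 kcal/mol at B3LYP-D3(BJ)/def2-TZVP; that is a shift of +7.9 kcal/mol. In this class, with 36 steps counted, the shift has a median of +7.9 kcal/mol, eight of ten from +5.9 kcal/mol to +9.0 kcal/mol; this step is among those counted and lies inside that span. As to a further step of the class, add 7.9 kcal/mol to the value at B3LYP-D3(BJ)/def2-SVP, and the result estimates that step's reaction energy at B3LYP-D3(BJ)/def2-TZVP; 2.0 kcal/mol is the margin, that span's farthest reach from its median; such a margin covers the move from one level to the other and says nothing of the error left at the second. Worked on this step, -25.4 kcal/mol plus 7.9 kcal/mol makes -17.5 kcal/mol: the value at B3LYP-D3(BJ)/def2-TZVP, to the tenth. This step's reaction energy is better taken from ωB97M-V/def2-TZVP, which on the same geometries gives -28.9 kcal/mol.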